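`CC(=O)O/[CH:8]=[CH:1]/[C:9](C)=[CH2:2].N#C/[CH:7]=[CH:4]/Cl>>CC(=O)O[C@H:8]1[CH:1]=[C:9](C)[CH2:2][C@@H:7](C#N)[C@@H:4]1Cl`

`CC/[CH:8]=[CH:1]/[C:9](C)=[CH2:2].N#C/[CH:7]=[CH:4]/Cl>>CC[C@@H:8]1[CH:1]=[C:9](C)[CH2:2][C@H:7](C#N)[C@H:4]1Cl`

As drawn, from left to right, either reaction is a Diels-Alder reaction.

The single change between the two structures is the group on C8: the acetoxy member carries an acetoxy group there, bound through its oxygen, and the ethyl member carries an ethyl group. In each member the diene is a chain of four carbons, C8, C1, C9 and C2, with double bonds at C1-C8 and C2-C9 and a single bond at C9-C1. C9 bears a methyl group, and C2 is a methylene end. The dienophile is the same molecule in both members: an alkene with a cyano group on C7 and a chlorine atom on C4. Two bonds form, C2-C7 and C8-C4, and no bond breaks. C1-C8, C2-C9 and C7-C4 each drop to a single bond, and C9-C1 rises to a double bond. C8 gains a bond in C8-C4, so the changed group sits directly on a reacting atom. The reacting atoms form a ring of six atoms in an endo transition state, with the cyano group as the reference. The product of each member is a cyclohexene whose ring runs C8, C1, C9, C2, C7, C4, and C8, C7 and C4 are its three stereocentres.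

A gap is called only where it is larger than 1.0 kcal/mol; all barriers here are electronic energies in the gas phase; each structure is the one optimised at B3LYP-D3(BJ)/def2-SVP, whatever the level of its energy; for either member a barrier is the height above the separated molecules. At B3LYP-D3(BJ)/def2-SVP the barrier is 12.9 kcal/mol for the acetoxy member and 11.9 kcal/mol for the ethyl member; at 1.0 kcal/mol apart the two are too close to call. The barriers at ωB97M-V/def2-TZVP are 19.9 kcal/mol for the acetoxy member and 18.8 kcal/mol for the ethyl member; between the two lies a gap of 1.1 kcal/mol, the ethyl member being the lower. The barriers move by +7.0 kcal/mol for the acetoxy member and by +6.9 kcal/mol for the ethyl member between B3LYP-D3(BJ)/def2-SVP and ωB97M-V/def2-TZVP; the ethyl member's barrier less the acetoxy member's makes a gap of -1.0 kcal/mol before the change and of -1.1 kcal/mol after, a move of 0.1 kcal/mol. With 3,504 pairs of 3,747 reactions of this class counted, the median size of a barrier's move is 6.8 kcal/mol, that of a gap's move 0.4 kcal/mol; 0.8 kcal/mol or less holds for eight of ten gaps; where the gap is called at B3LYP-D3(BJ)/def2-SVP, in 2,050 pairs, the order holds at ωB97M-V/def2-TZVP in 1,708, turns in 3 and is too close to call in 339; the count holds this pair too. Turning to a further pair of the class, take the gap at B3LYP-D3(BJ)/def2-SVP as the estimate of the gap at ωB97M-V/def2-TZVP, usually to within 0.8 kcal/mol; against a gap's 0.4 kcal/mol, a barrier's own median move is 6.8 kcal/mol: twice as much or more; how true either level is lies outside these numbers. Here the gap moves by 0.1 kcal/mol and so lies within the 0.8 kcal/mol that eight of ten keep; and an order that cannot be called at B3LYP-D3(BJ)/def2-SVP is called at ωB97M-V/def2-TZVP: the lower barrier is the ethyl member's.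

How often such an estimate holds was counted on some computed cases of the class; for further cases it may hold less often.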